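How far has the ring bond stretched by the top of the climb when this four-membered ring gives way? The step as drawn: `C1COC([C@H:6]2[CH:8]=[N:2][CH2:4]2)O1>>C1COC(/[CH:6]=[CH:8]\[N:2]=[CH2:4])O1`.

As drawn, from left to right, this step is a four-electron ring opening of a 1-azetine.

Reading the left side: the reactant holds two rings. The azetine ring runs through C6, C8, N2 and C4 and back to C6, with a double bond between C8 and N2. The other ring hangs on C6 through the carbon between its two oxygens. C8 bears one hydrogen, and C4 bears two. That substituent therefore stands directly on one end of the bond that goes.

Now the right side: the azetine ring is gone and an open chain runs C6, C8, N2, C4, with the other ring still on C6. C6-C4 breaks. C6-C8 rises to a double bond and N2-C4 rises to a double bond. C8-N2 drops to a single bond. Nothing forms as drawn, so all the bookkeeping is one break and three changes of order.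

Questions to keep in mind. How long is C6-C4 at the transition state? How far have the bonds moved by then, and do they move as one event? Does either end of the breaking bond take up electrons as it stretches?

Start with the ring bond. The optimised structures show C6-C4 at 1.56 Å at the reactant end of the path and C6-C4 at 2.13 Å at the transition state.

Next, progress. Charges are IAO charges and bond orders are Wiberg bond orders in the IAO basis, at B3LYP-D3(BJ)/def2-SVP. C6-C4 stands at 46% of its change in bond order at the transition state. The same structure carries C6-C8 with a bond order of 1.31, N2-C4 with a bond order of 1.36 and C8-N2 with a bond order of 1.60. Along the path the bonds change in one stage.

On the electrons, compare each end with itself. The end bearing the substituent has -0.15 e on C6 at the reactant end of the path and -0.19 e on C6 at the transition state. The methylene end has -0.13 e on C4 at the reactant end of the path and -0.09 e on C4 at the transition state.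

Where does the saddle point lie between the two structures? The transition state is central.

That leaves the energy, both the height of the climb and where the step ends up. The level is ωB97M-V/def2-TZVP//B3LYP-D3(BJ)/def2-SVP in the gas phase and the energies are given in electronic energy, unless something else is named; a barrier is counted from the reactant at its lowest located minimum. The climb comes out as a 37.5 kcal/mol barrier in electronic energy above the reactant at its lowest located minimum at ωB97M-V/def2-TZVP//B3LYP-D3(BJ)/def2-SVP in the gas phase. The step ends with a reaction energy in electronic energy between the separate, relaxed molecules of the two sides at ωB97M-V/def2-TZVP//B3LYP-D3(BJ)/def2-SVP in the gas phase that comes to -2.4 kcal/mol.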